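`CS(=O)(=O)[N:3]=[N+:6]=[N-:9].CC/[CH:8]=[CH:7]/C=O`

Five atoms make up the ring in which the bonds change: N3, N6 and N9 of the azide chain, and C7 and C8 of the alkene. The reaction as drawn is `CS(=O)(=O)[N:3]=[N+:6]=[N-:9].CC/[CH:8]=[CH:7]/C=O>>CC[C@@H:8]1[N:9]=[N:6][N:3](S(C)(=O)=O)[C@H:7]1C=O`. As drawn, from left to right, this step is a 1,3-dipolar cycloaddition of an azide to an alkene. The azide chain runs from N3, which carries the methylsulfonyl group, through the central N6 to the terminal N9. In the alkene, C7 carries the aldehyde group, C8 carries the ethyl group, and a double bond joins the two carbons. Two bonds form, N3-C7 and N9-C8, so the new ring closes through both ends of the azide chain. As drawn, the nitrogen bearing the methylsulfonyl group ends up on the carbon bearing the aldehyde group, and N9 ends up on the carbon bearing the ethyl group. N3-N6 drops to a single bond, and C7-C8 drops to a single bond. N6 and N9 are drawn double-bonded on both sides of the arrow. The methylsulfonyl, ethyl and aldehyde groups all stay outside the ring, and none of their own bonds is drawn as changing.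

For all that comes next, the level is B3LYP-D3(BJ)/def2-SVP in the gas phase, the energies are given in electronic energy and a barrier is counted from the complex of the two partners, unless something else is named. In addition, by bond order is meant the Wiberg bond order in the IAO basis, by charge the IAO charge. The pairs of atoms to look at along the path are N3 with C7 and N9 with C8. In the calculation, 23% of the way along the stretch of the path in which the bonds change, the electronic energy at B3LYP-D3(BJ)/def2-SVP in the gas phase lies 19.4 kcal/mol above the complex of the two partners; N3-C7 measures 2.37 Å (bond order 0.12), N9-C8 measures 2.28 Å (0.17).

Where does the transition state lie? The transition state lies at 47% of the stretch of the path in which the bonds change. How high does it stand? The transition state carries a barrier of 24.4 kcal/mol at B3LYP-D3(BJ)/def2-SVP in the gas phase, in electronic energy, above the complex of the two partners. Beside it stands a barrier of 27.7 kcal/mol at ωB97M-V/def2-TZVP//B3LYP-D3(BJ)/def2-SVP in the gas phase, in electronic energy, above the complex of the two partners. How is the transition state placed with respect to the bond changes? Judged by how far the bond changes have come, the transition state is early. Along the path the bonds change in one stage. The optimised transition state is s-trans: the carbonyl group on C7 has its oxygen on the side of its bond to C7 away from the double bond C7-C8.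

N3-C7 and N9-C8 are again the bonds to read, now at a point close to the end of the stretch. Here, 95% of the way along the stretch of the path in which the bonds change, the electronic energy at B3LYP-D3(BJ)/def2-SVP in the gas phase lies 1.0 kcal/mol above the complex of the two partners; N3-C7 measures 1.63 Å (bond order 0.86), N9-C8 measures 1.54 Å (0.93). The path goes on beyond the point at 95% of that stretch: the energy there is still 13.0 kcal/mol above the minimum at the product end of the path. The step has a -12.0 kcal/mol reaction energy at B3LYP-D3(BJ)/def2-SVP in the gas phase, in electronic energy, between the minima at the two ends of the path. This step's reaction energy is better taken from ωB97M-V/def2-TZVP, which on the same geometries gives -19.5 kcal/mol.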